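Start with the groups on the ring as drawn, a plain phenyl ring on the carbon and a nitrophenyl ring on a nitrogen: `O=[N+]([O-])c1cccc(-[n:5]2[n:8][n:7][c:4](-c3ccccc3)[n:3]2)c1>>O=[N+]([O-])c1cccc([N-:5][N+:3]#[C:4]c2ccccc2)c1.[N:8]#[N:7]`. As drawn, from left to right, this step is a loss of dinitrogen from a 2,5-disubstituted tetrazole to a nitrile imine.

The starting tetrazole has a five-membered ring made of four nitrogen atoms and one carbon atom. Going round the ring from the carbon, C4 is joined to N3, N3 to N5, N5 to N8, N8 to N7, and N7 back to C4. C4 is the ring's one carbon and bears an unsubstituted phenyl group. N5 bears the second aryl group, a benzene ring with a nitro group meta to the ring nitrogen. N3, N7 and N8 bear no substituent. C4 and N5 are not neighbours: N3 stands between them on one side of the ring, and N7 and N8 stand between them on the other. Both benzene rings and the nitro group come through the step as drawn.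

Two ring bonds break, C4-N7 and N5-N8. These two cuts divide the ring into a piece of two atoms, N7 and N8, and a piece of three atoms, N5, N3 and C4. The two-atom piece leaves as dinitrogen, and N8-N7 is drawn there as a triple bond. The three-atom piece stays on as an open chain: C4 now holds the phenyl group and a triple bond to N3, N3 carries a formal positive charge, and N5 holds the nitrophenyl group and a formal negative charge.

Barriers from the reactant at its lowest located minimum, in electronic energy, in the gas phase, on geometries optimised at B3LYP-D3(BJ)/def2-SVP. Between B3LYP-D3(BJ)/def2-SVP and B3LYP-D3(BJ)/def2-TZVP this step's barrier moves by -3.6 kcal/mol: from 36.4 kcal/mol to 32.8 kcal/mol. For that change the class's median is -3.5 kcal/mol over 125 steps computed alike; eight of ten lie between -3.8 kcal/mol and -3.2 kcal/mol; this step lies inside that span. For a next step of this class computed alike: add the class's median to the barrier at B3LYP-D3(BJ)/def2-SVP and allow for 0.3 kcal/mol: so near the sum came to the barrier at B3LYP-D3(BJ)/def2-TZVP in eight of ten or more of these steps. Held against this step: the sum, 32.9 kcal/mol, lies 0.1 kcal/mol from the barrier at B3LYP-D3(BJ)/def2-TZVP, 32.8 kcal/mol: inside the allowance.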